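`COC(=O)[C@@:8]12[C@H](c3ccsc3)C[C@@H:7]([CH:4]=[CH:6]1)[O:2][C:5]2=O`

C8 carries the methyl ester and is bonded to the carbon that bears the thienyl group. C7 carries one hydrogen and the ring oxygen O2, and is bonded to a ring methylene. C5 is the carbonyl carbon of the cyclic ester, bonded to C8 and O2. The reaction as drawn: `COC(=O)[C@@:8]12[C@H](c3ccsc3)C[C@@H:7]([CH:4]=[CH:6]1)[O:2][C:5]2=O>>COC(=O)[C:8]1=[CH:6][CH:4]=[CH:7]C[C@H]1c1ccsc1.O=[C:5]=[O:2]`. The step drawn here, read from left to right, is a retro-Diels-Alder loss of carbon dioxide from the bicyclic adduct of a 2-pyrone and an alkene.

The left side is one molecule, with C8 and C7 as the bridgeheads of its bicycle. Three bridges join them: the alkene C6 and C4, the cyclic ester unit C5 and O2, and a saturated pair made of the thienyl-bearing carbon and the methylene. Every ring of the bicycle has six atoms. The thienyl group is a five-membered ring with one sulfur, bound through a ring carbon that has no bond to sulfur.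

The right side holds two molecules. One is carbon dioxide, built from C5, O2 and the carbonyl oxygen on C5. The other is a six-membered carbocycle with two carbon-carbon double bonds joined by one single bond. C8-C5 breaks and C7-O2 breaks. No two atoms that were apart on the left are bonded on the right. C8-C6 rises to a double bond, C4-C7 rises to a double bond, and O2-C5 rises to a double bond. C6-C4 drops to a single bond. The left side has three stereocentres as drawn, C8 and C7 among them; on the right, the thienyl-bearing carbon is the one stereocentre.

Both levels are run on one set of geometries, from B3LYP-D3(BJ)/def2-SVP; each reaction energy is taken between the separate, relaxed molecules of the two sides; all energies are electronic energies in the gas phase. For this step the calculation gives a reaction energy of -10.5 kcal/mol at B3LYP-D3(BJ)/def2-SVP and of -17.2 kcal/mol at B3LYP-D3(BJ)/def2-TZVP: the reaction energy shifts by -6.7 kcal/mol. In this class, with 384 steps counted, the shift has its median at -6.7 kcal/mol; -7.5 kcal/mol to -6.2 kcal/mol holds eight of ten; among those counted, this step lies inside that span. On a further step of the class, its reaction energy at B3LYP-D3(BJ)/def2-SVP less 6.7 kcal/mol stands for the one at B3LYP-D3(BJ)/def2-TZVP, with a margin of 0.8 kcal/mol, as far as that span reaches from the median; that margin is on the change of level alone. On this step -10.5 kcal/mol less 6.7 kcal/mol gives -17.2 kcal/mol, which is the value computed at B3LYP-D3(BJ)/def2-TZVP to the tenth. For steps of this kind the more reliable ωB97M-V/def2-TZVP puts the reaction energy about 8 kcal/mol higher than B3LYP-D3(BJ)/def2-TZVP does, which would make it about -9 kcal/mol for this step.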